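`F[C:10]([CH:5]=[C:8]=[O:4])=[O:1].CO[C:6]#[CH:3]`

Notes to self, starting with what sits where. C10 carries the fluorine and a double bond to O1, and it is joined to C5. C5 is a methine carbon tied to C8, and C8 is the central carbon of the ketene, doubly bonded to O4. On the alkyne, a methoxy group sits on C6, and C3 at the other end of the triple bond carries a hydrogen.

The reaction as drawn: `F[C:10]([CH:5]=[C:8]=[O:4])=[O:1].CO[C:6]#[CH:3]>>CO[c:6]1[o:1][c:10](F)[cH:5][c:8](=[O:4])[cH:3]1`.

As drawn, from left to right, this step is a [4+2] cycloaddition of an alpha-oxoketene with an alkyne to a 4H-pyran-4-one.

Two bonds form, O1-C6 and C8-C3, and the new ring runs through O1, C10, C5, C8, C3 and C6. The stretch O1, C10, C5, C8 comes from the ketene, and the pair C3, C6 comes from the alkyne. O4 stays on C8 as the ketone oxygen, and the methoxy group stays on C6.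

Now the forecaster's thinking, from the structures alone. The forecaster reasoned that C8 would be strongly electrophilic and that the methoxy oxygen would make C3 the nucleophilic end of the alkyne. So C3 should attack C8 first, and O1 would then close onto C6. That sequence would leave C8-C3 developed at the saddle while O1-C6 stayed long. The forecaster pictured two stages under a single transition state. The forecaster expected a low barrier because an electron-poor ketene should suit an electron-rich alkyne. The forecaster expected an early transition state, since the driving force should be strong and only one bond should be developed at the saddle.

On to the calculation. For everything from here on, energies are given in electronic energy at B3LYP-D3(BJ)/def2-SVP in the gas phase, unless something else is named, and a barrier is counted from the complex of the two partners. Also, bond orders are Wiberg bond orders in the IAO basis.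

Where does the transition state lie? The transition state lies at 15% of the stretch of the path in which the bonds change. For C8-C3 and O1-C6, at 15% of the stretch of the path in which the bonds change the electronic energy at B3LYP-D3(BJ)/def2-SVP in the gas phase is 7.1 kcal/mol above the complex of the two partners, with O1-C6 at 2.72 Å (bond order 0.01), C8-C3 at 2.15 Å (0.28).

How high is the saddle? The calculation gives a barrier in electronic energy above the complex of the two partners at ωB97M-V/def2-TZVP//B3LYP-D3(BJ)/def2-SVP in the gas phase that comes to 11.9 kcal/mol. Beside it stands a barrier in electronic energy above the complex of the two partners at B3LYP-D3(BJ)/def2-SVP in the gas phase that comes to 7.1 kcal/mol. The blind forecast of 10.0 kcal/mol for the barrier in electronic energy above the complex of the two partners at B3LYP-D3(BJ)/def2-SVP in the gas phase came out 2.9 kcal/mol too high.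

On where the saddle sits, the blind forecast that the transition state would be early holds: the two forming bonds have made 13% of their change in bond order at the transition state, on average: by that measure (under 40% early, over 60% late) it is early; where it lies on the way, in per cent of the stretch, is another measure.

Do the two forming bonds change together or one after the other? The blind forecast that C8-C3 would change before O1-C6 along the path holds: along the path C8-C3 changes before O1-C6. In numbers, C8-C3 is half changed at 28% of the stretch of the path in which the bonds change, and O1-C6 is half changed at 77% of that stretch.

As for the shape of the path, the blind forecast that the path would run in two stages holds: the path runs in two stages through a single transition state, with no minimum between them.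

Now O1-C6 and C8-C3 once more: at 50% of the stretch of the path in which the bonds change the electronic energy at B3LYP-D3(BJ)/def2-SVP in the gas phase is 2.5 kcal/mol above the complex of the two partners, with O1-C6 at 2.42 Å (bond order 0.10), C8-C3 at 1.61 Å (0.78).

At 50% of that stretch the path is not yet at its end: the energy there lies 56.3 kcal/mol above the minimum at the product end of the path. The step has a reaction energy in electronic energy between the minima at the two ends of the path at B3LYP-D3(BJ)/def2-SVP in the gas phase that comes to -53.8 kcal/mol.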